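Let us put up what the forecaster saw: `C([C@@H](C(=O)O)NC([C@H](C)n1cc(nn1)[C@@H]([NH2+:6][C@:4](OC(C)(C)C)(Oc1ccccc1)[O-:8])[C@@H](C)O)=O)(C)C.[c:10]1([nH:2]cccc1)=[O:3]>>c1c(O[C@:4]([NH:6][C@@H]([C@H](O)C)c2nnn([C@@H](C)C(N[C@H](C(O)=O)C(C)C)=O)c2)(OC(C)(C)C)[OH:8])cccc1.[OH:3][c:10]1cccc[n:2]1`. The forecaster pictured the pyridone as a shuttle bridging two charged centres of the substrate. The change drawn is a proton relay via 2-pyridone that turns a zwitterionic tetrahedral adduct into the neutral form.

We can read the charges off the left side of the drawing. N6 carries H6 and the positive charge, and O8 on C4 carries the negative charge. C4 also bears a phenoxy group and a tert-butoxy group. The pyridone has H2 on N2 and O3 on C10. On the right side the former H2 sits on O8 and the former H6 sits on O3, so both partners are neutral. Two bonds form, O8-H2 and H6-O3, and two break, N6-H6 and N2-H2.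

The forecaster pictured the ring nitrogen N2 handing H2 to O8. It pictured O3 taking H6 from N6 in the same motion. The forecaster reasoned that the neighbouring charges would make the reactant very high in energy in the gas phase. It reasoned that neutralising them should release far more energy than the tautomer change would cost. The forecaster concluded that the barrier should be low. It argued that partners already held together would lose little entropy. It assumed that zero-point softening of the moving protons would bring the barrier down further.

For the lengths, the forecaster judged that the alkoxide oxygen O8 would be the driving force. It expected H2 to move first and to stand close to O8 at the saddle. It reasoned that O3 should become more basic as the pyridone lost H2. It expected H6 to remain nearer to N6 than to O3 at the transition state.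

Now we turn to the calculation. A neural network potential named OrbMol v2 produced the energies and structures. Gas-phase free energy (low modes treated after Grimme, at 298 K and 1 atm) is meant, measured from the path's first minimum; in that minimum the molecules lie together as one complex.

How high does the saddle point stand? The calculation gives this step a 3.6 kcal/mol barrier. The blind guess of 3.0 kcal/mol for the barrier lay 0.6 kcal/mol too low. For the overall balance we have a reaction energy that comes to 0.5 kcal/mol from the first minimum to the last, with the products together as one complex. At this level and between these complexes, the step is less favourable than the forecaster expected. The barrier is counted from one arrangement and conformer of the partners, and a lower one is not ruled out.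

Now the geometry, and we take the two bonds that break. In the reactant we read N6-H6 measuring 1.05 Å in the path's first minimum and N2-H2 measuring 1.04 Å at the reactant end. N6-H6 at the saddle point, 1.41 Å, is longer than N2-H2, 1.17 Å. The Wiberg bond orders stem from GFN2-xTB. The saddle point carries N6-H6 with a bond order of 0.31 at the transition state and N2-H2 with a bond order of 0.57. Around C4 and C10 we find C4-O8 with a bond order of 1.19, N6-C4 with a bond order of 0.86 and O3-C10 with a bond order of 1.28.

The two forming bonds remain. In the product we read O8-H2 measuring 1.00 Å at the product end of the path and H6-O3 measuring 0.99 Å at the end of the path. At the transition state the bond from O8 to H2 shows O8-H2 with a bond order of 0.31 in the transition state and O8-H2 measuring 1.32 Å at the transition state. The guess of 1.20 Å for O8-H2 proved 0.12 Å too short. The bond from H6 to O3 shows H6-O3 with a bond order of 0.55 and H6-O3 measuring 1.13 Å in the transition state. The guess of 1.40 Å for H6-O3 turned out 0.27 Å too long. The guesses that H2 would move first and that H6 would remain nearer to N6 did not hold, since at the saddle H6 leads and is already nearer to O3. The potential approximates ωB97M-V with def2-TZVPD. A correction fitted to DFT on similar steps lowered the energy of the saddle point by three tenths of a kcal/mol.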